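In this series the alkyne is the same throughout, and the point of difference lies on the diene. The alkyne `N#C[C:9]#[C:8]C#N` bears one cyano group on each of its two reacting carbons, C8 and C9. Its diene partner, given for the propyl member as `[CH2:6]=[CH:5][C:3](=[CH2:2])CCC`, has two unsubstituted methylene ends, C2 and C6, and these are the carbons that take up the new bonds. C5 carries a single hydrogen and C3 carries the propyl chain. The varied group stands on neither reacting end: C3 is bonded directly to C2 and is separated from C6 by C5. The reaction as drawn is `CCC[C:3]([CH:5]=[CH2:6])=[CH2:2].N#C[C:9]#[C:8]C#N>>CCC[C:3]1=[CH:5][CH2:6][C:9](C#N)=[C:8](C#N)[CH2:2]1`. Two bonds form, C2-C8 and C6-C9, and the reacting atoms make up a ring of six atoms at the transition state. The drawn product, `CCC[C:3]1=[CH:5][CH2:6][C:9](C#N)=[C:8](C#N)[CH2:2]1`, keeps the cyano groups on C8 and C9 and keeps the propyl chain on C3. In the same drawing C5-C3 rises to a double bond, while C6-C5 and C3-C2 each drop to a single bond. C9-C8, triple in the alkyne, is drawn double in the product.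

The same labels and the same drawn bond changes apply to all five members. What differs is the group on C3, and specifically the atom through which it is attached. Two members attach through carbon: the propyl chain above and the three-membered ring of the cyclopropyl member, `[CH2:6]=[CH:5][C:3](=[CH2:2])C1CC1`. The bromo member, `[CH2:6]=[CH:5][C:3](=[CH2:2])Br`, has a single halogen atom on C3. In the acetoxy member, `[CH2:6]=[CH:5][C:3](=[CH2:2])OC(C)=O`, an oxygen stands on C3 and carries a carbonyl carbon with its methyl group. In the methylsulfonyl member, `[CH2:6]=[CH:5][C:3](=[CH2:2])S(C)(=O)=O`, a sulfur stands on C3 and carries two oxygens and a methyl group. In every drawn product the group stays on C3, which then belongs to the new ring. The members thus sort by attached atom into carbon, bromine, oxygen and sulfur.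

The forecaster reasoned that the two cyano groups would make the alkyne strongly electron-poor. It argued that the barrier should depend mainly on how electron-rich the diene would be. Density pushed into the diene should lower the barrier, and density pulled out of it should raise the barrier. The forecaster assumed that electronic effects would outweigh any direct effect at the forming bonds for a group on C3. The cyclopropyl group was expected to be the best donor through conjugation of its ring orbitals with the adjacent double bond, and the lowest barrier should lie there. The forecaster reasoned that the oxygen lone pair of the acetoxy group would donate into the diene despite some density lost to the carbonyl, which would place that member second. The propyl group would be a weak donor and should stand in the middle of the five. The forecaster argued that the inductive pull of bromine would outweigh its weak donation towards an electron-poor partner, and it expected a barrier above that of the propyl member. The methylsulfonyl group was expected to drain density from the diene as a strong acceptor and to give the highest barrier of the five.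

Turning to energies, unless something else is named, an energy here is an electronic energy at ωB97M-V/def2-TZVP on geometries from B3LYP-D3(BJ)/def2-SVP in the gas phase and a barrier is counted from the separated molecules. The blind forecast that the barriers would rise in the order the cyclopropyl member, the acetoxy member, the propyl member, the bromo member and the methylsulfonyl member does not hold: in rising order of the barrier in electronic energy above the separated molecules at ωB97M-V/def2-TZVP//B3LYP-D3(BJ)/def2-SVP in the gas phase: the propyl member, 13.5 kcal/mol, and the cyclopropyl member, 13.9 kcal/mol, and the acetoxy member, 14.3 kcal/mol, about the same; the methylsulfonyl member, 15.7 kcal/mol; the bromo member, 16.9 kcal/mol. The calculation finds a range of 3.4 kcal/mol between the lowest and the highest value of the barrier in electronic energy above the separated molecules at ωB97M-V/def2-TZVP//B3LYP-D3(BJ)/def2-SVP in the gas phase in the series.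

The discussion now takes one further quantity at a time, and each speaks for these five computed members alone. Does the reaction energy change from member to member along with the barrier? In rising order of the reaction energy in electronic energy between the separate, relaxed molecules of the two sides at ωB97M-V/def2-TZVP//B3LYP-D3(BJ)/def2-SVP in the gas phase: the propyl member, -73.0 kcal/mol, and the acetoxy member, -72.6 kcal/mol, and the cyclopropyl member, -72.6 kcal/mol, and the methylsulfonyl member, -72.3 kcal/mol, about the same; the bromo member, -70.9 kcal/mol.

Now to the saddle point: bond orders are Wiberg bond orders in the IAO basis, at B3LYP-D3(BJ)/def2-SVP. The transition state is early in all five members. Each member has its own figure for the progress of the forming bonds. With carbon on C3, the two forming bonds have made 25% of their change in bond order on average at the transition state of the propyl member, and the two forming bonds have made 25% of their change in bond order on average at the transition state of the cyclopropyl member. With bromine on C3, the two forming bonds have made 26% of their change in bond order on average at the transition state of the bromo member. With oxygen and sulfur on C3, the two forming bonds have made 27% of their change in bond order on average at the transition state of the acetoxy member, and the two forming bonds have made 26% of their change in bond order on average at the transition state of the methylsulfonyl member.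

Distances give a second view of the same saddle points. In rising order of the length of C6-C9 at the transition state: the acetoxy member, 2.34 Å, and the methylsulfonyl member, 2.34 Å, about the same; the bromo member, 2.39 Å, and the propyl member, 2.39 Å, about the same; the cyclopropyl member, 2.46 Å. Does the C6-C9 distance go along with the barrier? Among the five members, in three of the five pairs that differ in both, the lower barrier in electronic energy above the separated molecules at ωB97M-V/def2-TZVP//B3LYP-D3(BJ)/def2-SVP in the gas phase goes with the longer C6-C9 distance at the transition state, in the other two with the shorter: the two do not go one way together; in two further pairs the barrier differs though that distance does not. The partner bond C2-C8 is the next distance. In the two members with carbon on C3, the optimised structures have C2-C8 at 2.28 Å at the transition state of the propyl member and C2-C8 at 2.22 Å at the transition state of the cyclopropyl member. With bromine, oxygen and sulfur on C3, they have C2-C8 at 2.25 Å at the transition state of the bromo member, C2-C8 at 2.27 Å at the transition state of the acetoxy member and C2-C8 at 2.30 Å at the transition state of the methylsulfonyl member.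

How evenly do the two forming bonds change in each member? The calculation assigns a synchronicity of 0.81 at the transition state of the cyclopropyl member, then a synchronicity of 0.89 at the transition state of the bromo member and a synchronicity of 0.90 at the transition state of the propyl member. The remaining two values are a synchronicity of 0.93 at the transition state of the acetoxy member and a synchronicity of 0.98 at the transition state of the methylsulfonyl member. C2-C8 and C6-C9 are about equally far along at the transition state of the acetoxy member, and C2-C8 and C6-C9 are about equally far along at the transition state of the methylsulfonyl member.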